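Student: The diene and the dinitrile can meet in an endo or an exo way, so how do I tell the two paths apart?

Which of the two approaches has which barrier, and what, if anything, sets their transition states apart? Let us begin with the structures. The diene is `C/[CH:7]=[CH:6]/[CH:1]=[CH2:3]`, a chain of four reacting carbons, C3, C1, C6 and C7, with a methyl group on C7. Its partner is `N#C/[CH:5]=[CH:2]\C#N`, in which C5 and C2 are joined by a double bond and each carries a cyano group, the two groups standing on the same side of that double bond.

The bonds that change are the same on both paths. C3-C5 forms and C7-C2 forms. Within the diene, C3-C1 drops to a single bond and C6-C7 drops to a single bond, while C1-C6 rises to a double bond. In the dinitrile, C5-C2 drops to a single bond. The reacting atoms form a ring of six atoms at the transition state, and the product is a cyclohexene with three stereocentres, at C7, C5 and C2.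

Where, then, is the fork? It lies in the name of the approach and in the product that comes out of it. The endo path leads to `C[C@@H:7]1[CH:6]=[CH:1][CH2:3][C@H:5](C#N)[C@@H:2]1C#N`, the exo path to `C[C@@H:7]1[CH:6]=[CH:1][CH2:3][C@@H:5](C#N)[C@H:2]1C#N`. Read the two side by side: the configuration at C7 is drawn the same, and those at C5 and C2 are both inverted. The two cyano groups remain on one common side of the ring in either product; the difference is how that pair stands relative to the methyl group on C7.

That leaves several open questions. How far have the two new bonds come at each saddle point? How high is each barrier? How do the two products compare in energy?

Take the bonds to begin with. A word on terms: by bond order is meant the Wiberg bond order in the IAO basis, at B3LYP-D3(BJ)/def2-SVP. On the position of the saddle points, the transition state is early in both paths. Set side by side, the two paths are about the same in the mean share of their change in bond order that the two forming bonds have made, the share of its change in bond order that C3-C5 has made, the share of its change in bond order that C7-C2 has made and the synchronicity, all at the transition state.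

Now the energies, and for these a convention is needed: the level is ωB97M-V/def2-TZVP//B3LYP-D3(BJ)/def2-SVP in the gas phase and the energies are given in electronic energy, unless something else is named; a barrier is counted from the separated molecules. Starting with the heights of the two saddle points, the barrier in electronic energy above the separated molecules at ωB97M-V/def2-TZVP//B3LYP-D3(BJ)/def2-SVP in the gas phase on the endo path, 15.5 kcal/mol, and that on the exo path, 16.0 kcal/mol, are about the same. At the level of the geometries themselves, the barrier in electronic energy above the separated molecules at B3LYP-D3(BJ)/def2-SVP in the gas phase on the endo path, 10.0 kcal/mol, and that on the exo path, 10.1 kcal/mol, are about the same. On the product side, the reaction energy in electronic energy between the separate, relaxed molecules of the two sides at ωB97M-V/def2-TZVP//B3LYP-D3(BJ)/def2-SVP in the gas phase on the endo path, -48.3 kcal/mol, and that on the exo path, -48.5 kcal/mol, are about the same.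

What does that give for the gap you asked about? According to the calculation, the barrier in electronic energy above the separated molecules at ωB97M-V/def2-TZVP//B3LYP-D3(BJ)/def2-SVP in the gas phase of the exo path and that of the endo path lie 0.5 kcal/mol apart, which counts as about the same. As for a verdict between the two approaches, the endo path and the exo path lie too close to name a winner.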